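Bonds to make and break in `[H]/N=[CH:6]\[C:1](O)=[C:2](\C)[O:4]C>>[H]/N=[CH:6]\[O:4]C.C[C:2]#[C:1]O`: C6-O4 forms, C1-C6 and C2-O4 break. Sorted by what happens to the bonds, this step stands with steps that start from one molecule, from a public data set, recomputed alike, in which likewise a carbon-oxygen bond forms, a carbon-carbon bond breaks, a carbon-oxygen bond breaks and a carbon-carbon double bond becomes a triple bond. The class takes in which changing bonds share an atom and leaves out all else in a structure; in size the members go up to 10 non-hydrogen atoms. The reactant `[H]/N=[CH:6]\[C:1](O)=[C:2](\C)[O:4]C` is one neutral open chain, with no ring and no formal charge. Its middle is the double bond C1-C2. C1 bears a hydroxyl group and the imine carbon C6; C2 bears a methyl group and the methoxy oxygen O4. C6 carries one hydrogen and a double bond to a nitrogen that has one hydrogen of its own. O4 carries the methyl group of the methoxy and has C2 as its only other neighbour. The path from O4 to C6 in the drawing runs through C2 and C1, three bonds long. At the saddle point the reacting atoms C1, C2, O4 and C6 form a ring of four atoms. The one molecule comes apart into two. In `[H]/N=[CH:6]\[O:4]C`, C6 bears O4 in place of C1, and O4 now links C6 to its methyl group. In `C[C:2]#[C:1]O`, C1-C2 rises to a triple bond, with C1 left bearing its hydroxyl group and C2 its methyl group. Both barriers are electronic energies in the gas phase, counted from the minimum at the reactant end of the path, on geometries from B3LYP-D3(BJ)/def2-SVP. From B3LYP/def2-SVP to B3LYP-D3(BJ)/def2-SVP this step's barrier goes from 88.0 kcal/mol to 87.3 kcal/mol: by -0.7 kcal/mol. The class's own record, 87 steps computed alike: a median move of +0.1 kcal/mol, eight of ten from -0.6 kcal/mol to +0.7 kcal/mol: this step lies under the lower end of that span. A small median move, +0.1 kcal/mol: the allowance is what to mind; take the barrier at B3LYP/def2-SVP of a next step computed alike and add the median of its class; the barrier at B3LYP-D3(BJ)/def2-SVP should lie within 0.7 kcal/mol of that: eight of ten or more of the counted steps lay inside. If nothing is added, this step's barrier at B3LYP/def2-SVP is 0.7 kcal/mol off the one at B3LYP-D3(BJ)/def2-SVP; once the median is added the distance is 0.8 kcal/mol (the sum: 88.1 kcal/mol): outside the allowance; on this step the median added makes the miss larger, not smaller. The 87 steps counted include this step.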